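Methyl member: `CC(=O)[N-:2]/[N+:1](C)=[N:6]/C(F)F.C[C:5]#[CH:3]>>CC(=O)[N:2]1[N:1](C)[N:6](C(F)F)[CH:3]=[C:5]1C`

Chloro member: `CC(=O)[N-:2]/[N+:1](C)=[N:6]/C(F)F.Cl[C:5]#[CH:3]>>CC(=O)[N:2]1[N:1](C)[N:6](C(F)F)[CH:3]=[C:5]1Cl`

The two reactions shown share their class: either one, taken from left to right as drawn, is a 1,3-dipolar cycloaddition of an azimine to an alkyne.

One swap separates the two: the methyl group on C5 in the methyl member is a chlorine atom on C5 in the chloro member. Each left-hand side holds two separate molecules. One is the azimine, the same in both members: a chain of N2, N1 and N6, with a negative formal charge on N2, a positive one on N1, an acetyl group on N2, a methyl group on N1 and a difluoromethyl group on N6. The other is the alkyne, with a hydrogen on C3. Each right-hand side holds one molecule, a five-membered ring of N1, N2, C5, C3 and N6, with no formal charges. Two bonds form, N6-C3 and N2-C5, and no bond breaks as drawn. N6-N1 drops to a single bond. C3-C5 is triple on the left-hand side and double on the right-hand side. The changed group sits directly on C5 on each side: on the left-hand side C5 is an alkyne carbon, and on the right-hand side it is the ring atom bonded to N2 and C3.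

A difference of 1.0 kcal/mol or less is too close to call; above that, the lower reaction energy is the more negative or less positive one; a reaction energy is, for both members, the difference between the separate, relaxed molecules of the two sides, left-hand side subtracted from right-hand side; what is compared throughout is the electronic reaction energy in the gas phase; the structures of reactants and products were optimised once, at B3LYP-D3(BJ)/def2-SVP, and both levels use them.

For the reaction energy at B3LYP-D3(BJ)/def2-SVP the calculation returns -67.0 kcal/mol for the methyl member and -71.4 kcal/mol for the chloro member, so that the chloro member lies 4.4 kcal/mol lower.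

At B3LYP-D3(BJ)/def2-TZVP, -57.2 kcal/mol is computed as the reaction energy of the methyl member, -62.0 kcal/mol as that of the chloro member: the chloro member is lower in reaction energy by 4.8 kcal/mol.

On paper, the chloro member's reaction forwards and the methyl member's backwards add up to an exchange, whose energy is the chloro member's reaction energy less the methyl member's.

Putting B3LYP-D3(BJ)/def2-TZVP in place of B3LYP-D3(BJ)/def2-SVP shifts the methyl member's reaction energy by +9.8 kcal/mol and the chloro member's by +9.4 kcal/mol: the difference goes from -4.4 kcal/mol to -4.8 kcal/mol, a change of 0.4 kcal/mol.

For this class the count runs over 570 pairs, which draw on 377 reactions: one reaction energy shifts by 9.5 kcal/mol and a pair's difference by 1.1 kcal/mol (median sizes); in eight pairs out of ten the difference changes by 1.8 kcal/mol at most; a lower member can be named at B3LYP-D3(BJ)/def2-SVP in 447 pairs: at B3LYP-D3(BJ)/def2-TZVP the same member is lower in 411, the other in none, and the call is too close in 36; this pair was itself counted.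

For one more pair from the class, estimate the difference at B3LYP-D3(BJ)/def2-TZVP by the one at B3LYP-D3(BJ)/def2-SVP; eight times out of ten the two lie within 1.8 kcal/mol; in 411 of the 447 ranked pairs the lower member stays the same; single reaction energies are shifted at least twice as much, 9.5 kcal/mol against 1.1 kcal/mol in the median; whether either level is right in itself, these counts do not say.

This pair's own difference changes by 0.4 kcal/mol between the two settings, within the rule's 1.8 kcal/mol; and the chloro member keeps the lower reaction energy from B3LYP-D3(BJ)/def2-SVP to B3LYP-D3(BJ)/def2-TZVP.

How often such an estimate holds was counted on some computed cases of the class; for further cases it may hold less often.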